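`CCO[C@@H:2](C)[C:3](=O)[CH:1]=[N+:6]=[N-:7]>>CCO[C@@H:2](C)[CH:1]=[C:3]=O.[N:6]#[N:7]`

`C[C@@H:2](C1OCCO1)[C:3](=O)[CH:1]=[N+:6]=[N-:7]>>C[C@@H:2](C1OCCO1)[CH:1]=[C:3]=O.[N:6]#[N:7]`

The two reactions drawn here belong to one class: read from left to right, each is a Wolff rearrangement.

One group is swapped between the two structures: the substituent on C2 is an ethoxy group in the ethoxy member and a 1,3-dioxolan-2-yl group in the 1,3-dioxolan-2-yl member. Everything else in the drawings is the same. The ethoxy group is bound to C2 through its oxygen, the other group through a ring carbon. That ring has five atoms, two of them oxygen, and the carbon joined to the chain lies between the two oxygens. Each reactant is a diazo ketone: C3 is the carbonyl carbon, C1 is the diazo carbon with its one hydrogen, N6 is the nitrogen bound to C1, and N7 is the terminal nitrogen. C2 also carries a methyl group and a hydrogen. In both reactions C2-C1 forms, while C2-C3 and C1-N6 break, and C3-C1 rises to a double bond and N6-N7 to a triple bond. The changed group sits directly on C2, an atom that gains one bond and loses another, and it stays there. The products of each reaction are a ketene and dinitrogen, which holds N6 and N7.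

Each structure is optimised at B3LYP-D3(BJ)/def2-SVP, and the harmonic frequencies are computed on it at the same level; which barrier is the lower is said only for gaps over 1.0 kcal/mol; the numbers compared are barriers at B3LYP-D3(BJ)/def2-SVP in the gas phase; for either member a barrier is the height above the reactant at its lowest located minimum; for the free energies every molecule counts as an ideal gas at 1 atm and 298.15 K.

In electronic energy the calculation gives 44.9 kcal/mol for the ethoxy member and 43.2 kcal/mol for the 1,3-dioxolan-2-yl member; between the two lies a gap of 1.7 kcal/mol, the 1,3-dioxolan-2-yl member being the lower.

The ethoxy member comes to a barrier of 41.4 kcal/mol in free energy, the 1,3-dioxolan-2-yl member to one of 36.9 kcal/mol, a gap of 4.5 kcal/mol with the 1,3-dioxolan-2-yl member as the lower.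

The ethoxy member's barrier moves by -3.5 kcal/mol from electronic energy to free energy, the 1,3-dioxolan-2-yl member's by -6.3 kcal/mol; the 1,3-dioxolan-2-yl member's barrier less the ethoxy member's makes a gap of -1.7 kcal/mol before the change and of -4.5 kcal/mol after, a move of 2.8 kcal/mol.

Across 65 counted pairs of 69 reactions in this class, the same change of the kind of energy moves a barrier by 5.0 kcal/mol in the median and a pair's gap by 1.0 kcal/mol, sizes without sign; eight of ten gaps move by 1.9 kcal/mol or less; taken over the 24 pairs whose gap is called in electronic energy: the same order in free energy in 16, the other order in 1, too close to call in 7; the class's count takes in this pair too.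

If a further pair of this class is in question, the estimate of the gap in free energy is the gap in electronic energy, to within 1.9 kcal/mol in eight cases of ten; a single barrier is another matter: its median move, 5.0 kcal/mol, is at least twice the gap's, 1.0 kcal/mol; these numbers are on the change of the kind of energy alone, not on how true the harmonic treatment is.

For this pair the gap's move is 2.8 kcal/mol: beyond the 1.9 kcal/mol that covers eight cases of ten; the pair's order holds: the 1,3-dioxolan-2-yl member has the lower barrier in electronic energy and in free energy.

How often such an estimate holds was counted on some computed cases of the class; for further cases it may hold less often.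

With the geometries unchanged, a better level, ωB97M-V/def2-TZVP, gives electronic barriers of 38.2 kcal/mol for the ethoxy member and 31.6 kcal/mol for the 1,3-dioxolan-2-yl member.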